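Note to self, bonds to account for in `CC(=O)c1cc[c:3](-[c:8]2[n:7][o:4][c:1](=O)[o:9]2)o1>>CC(=O)c1cc[c:3]([N:7]=[C:8]=[O:9])o1.O=[C:1]=[O:4]`: C3-N7 forms, and C3-C8, N7-O4 and C1-O9 break. That makes one bond formed and three broken, and on top of those C8-O9 and O4-C1 each rise to a double bond.

Now walk through the reactant, `CC(=O)c1cc[c:3](-[c:8]2[n:7][o:4][c:1](=O)[o:9]2)o1`, atom by atom. The furan ring has two substituted carbons, one on each side of its ring oxygen. One carries the acetyl group. The other is C3, and it carries the second ring through C3-C8. That second ring has five atoms: C8, N7, O4, C1 and O9. N7 stands between C8 and O4, and N7-O4 is a single bond between nitrogen and oxygen. C1 is a carbonyl carbon with its own exocyclic oxygen, flanked by O4 and O9. O9 closes the ring back onto C8.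

Next the products. C1 leaves with O4 and the exocyclic oxygen, three atoms in all, and these make up the carbon dioxide `O=[C:1]=[O:4]`. For that piece to get away, N7-O4 and C1-O9 are lost, and O4-C1 gains double-bond character. The atoms left behind are N7, C8 and O9, still in one piece. C8 and N7 stay bonded throughout, and C8 and O9 as well. What changes is the attachment to the furan: C3 starts out on C8 and ends up on N7. The chain then reads C3, N7, C8, O9, which is the isocyanate `CC(=O)c1ccc(N=C=O)o1`. The acetyl group and the unlabelled furan atoms stay as drawn, and every species on both sides is neutral, with no formal charges.

So all of this belongs to one step with one saddle point. How high is it?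

Each number in a solvent rests on single points at the gas-phase geometries, in electronic energy at B3LYP-D3(BJ)/def2-SVP, and is set against the gas phase; the barrier is counted from the minimum at the reactant end of the path; up to 0.5 kcal/mol counts as about the same. The calculation finds a barrier of 40.2 kcal/mol in the gas phase for this step. In acetonitrile the conductor-like model raises the barrier by 0.3 kcal/mol and SMD raises it by 0.1 kcal/mol: both count as about the same as in the gas phase. In toluene the conductor-like model raises the barrier by 0.2 kcal/mol and SMD leaves it unchanged to the tenth of a kcal/mol: both count as about the same as in the gas phase. In the conductor-like model the barrier comes out about the same in acetonitrile and in toluene: 0.1 kcal/mol apart. The charges are IAO charges. The labelled atoms are C3 of the furan ring and C8, N7, O4, C1 and O9 of the second ring; at them C3-N7 forms, C3-C8, N7-O4 and C1-O9 break, and C8-O9 and O4-C1 each rise to a double bond. Signs aside, the labelled atoms bear 0.42 e more charge at the transition state than at the reactant end of the path. Of every 100 steps computed alike whose labelled atoms bear over 0.10 e more charge, signs aside, at the transition state, acetonitrile in the conductor-like model lowers the barrier in 62, leaves it about the same in 21 and raises it in 17: this step is one of the 21 with about the same barrier; in SMD acetonitrile leaves this step's barrier about the same.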